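Start with the groups beside the reacting atoms, and read them off this drawing: `CC[C:3](/[CH:1]=[N:4]/c1ccc(C)cc1)=[N+:7]=[N-:9]>>CC[c:3]1[cH:1][n:4](-c2ccc(C)cc2)[n:9][n:7]1`. As drawn, from left to right, this step is a ring closure of an alpha-diazoimine to a 1,2,3-triazole. What do you see on the left? C3 carries an ethyl group and the diazo unit, with N7 bound to C3 and N9 at the terminus. C3 is also joined to C1, a carbon that bears one hydrogen and is double-bonded to N4. And what sits on N4? A phenyl ring with a methyl group para to the nitrogen. You are looking at one molecule, with no partner: the diazo terminus N9 and the imine nitrogen N4 belong to the same chain, linked through N7, C3 and C1. Which bond must be made? N4-N9 forms. What happens along the chain between them? N4-C1 and C3-N7 drop to single bonds, and C1-C3 rises to a double bond. The new ring has five atoms, C3, C1, N4, N9 and N7; N4 now bears its aryl group and two ring neighbours, C1 and N9, and the formal charges of the diazo unit are gone. On geometries from B3LYP-D3(BJ)/def2-SVP throughout: electronic energies in the gas phase, with barriers from the minimum at the reactant end of the path. The barrier of this step: 11.2 kcal/mol at M06-2X/def2-TZVP; 9.0 kcal/mol at ωB97M-V/def2-TZVP; the move, -2.2 kcal/mol. Computed alike, 39 steps of its class show a median move of -2.2 kcal/mol; eight of ten moves range from -2.7 kcal/mol to -2.2 kcal/mol: this step lies at the upper edge of that span. For a next step computed alike, put the ωB97M-V/def2-TZVP barrier at the M06-2X/def2-TZVP barrier plus the class's median, allowance 0.5 kcal/mol: of the steps counted, eight of ten or more bear that out. Left as they are, this step's two barriers are 2.2 kcal/mol apart; the sum comes to 9.0 kcal/mol with the median, 0.0 kcal/mol away: within the allowance. This step is not among the 39 steps counted.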